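`Cl[B:2](Cl)[CH2:5]/[CH:4]=[CH:6]/c1ccoc1>>Cl[B:2](Cl)[C@H:6](c1ccoc1)[CH:4]=[CH2:5]`

`N#CC/[CH:6]=[CH:4]/[CH2:5][B:2](Cl)Cl>>N#CC[C@H:6]([CH:4]=[CH2:5])[B:2](Cl)Cl`

The two reactions drawn here belong to one class: read from left to right, each is a 1,3-borotropic shift of an allylboron compound.

In the 3-furyl member and the cyanomethyl member alike, the same allyl chain of C5, C4 and C6 carries the same boron atom, B2, which bears two chlorine atoms. Each reactant is an allylic dichloroborane: B2 is bound to the methylene carbon C5, C5 to C4, and C4 is joined to C6 by a double bond. One bond forms and one breaks, with the same atoms in both reactions: B2-C6 forms and B2-C5 breaks. In the same step, C4-C6 drops to a single bond and C5-C4 rises to a double bond. The one group that differs stands on C6, an atom that gains a bond to B2. In the 3-furyl member, C6 carries the 3-furyl group. In the cyanomethyl member, C6 carries the cyanomethyl group, whose methylene carbon is bound to C6 and bears the cyano group. The 3-furyl group is a five-membered ring of four carbon atoms and one oxygen atom. Each product is again an allylic dichloroborane, with B2 on C6 and a terminal double bond between C4 and C5. In each product, C6 bears four different substituents: hydrogen, B2, C4 and the group that differs.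

A gap is called only where it is larger than 1.0 kcal/mol; no structure is optimised anew in the solvent model: the geometries are the gas-phase ones; both members' barriers are counted from the reactant at its lowest located minimum; every barrier below is an electronic energy at B3LYP-D3(BJ)/def2-SVP.

The barriers in the gas phase are 26.7 kcal/mol for the 3-furyl member and 24.7 kcal/mol for the cyanomethyl member, a gap of 2.0 kcal/mol with the cyanomethyl member as the lower.

In a conductor-like polarizable continuum model of acetonitrile, the 3-furyl member has a barrier of 23.8 kcal/mol and the cyanomethyl member one of 22.1 kcal/mol: the cyanomethyl member has the lower barrier, by 1.7 kcal/mol.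

The 3-furyl member's barrier moves by -2.9 kcal/mol from the gas phase to the conductor-like model of acetonitrile, the cyanomethyl member's by -2.6 kcal/mol; with its sign, as the cyanomethyl member's barrier less the 3-furyl member's, the gap reads -2.0 kcal/mol and then -1.7 kcal/mol: a move of 0.3 kcal/mol.

Over 130 counted pairs, made of 95 reactions of this class, the median size of a barrier's move is 2.6 kcal/mol, that of a gap's move 0.3 kcal/mol; 0.5 kcal/mol or less is the move of eight gaps in ten; counted over the 88 pairs whose gap is called in the gas phase: the same order in the conductor-like model of acetonitrile in 82, the other order in none, too close to call in 6; this pair is one of those counted.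

When a further pair of the class is taken up, the gap in the conductor-like model of acetonitrile is usually found within 0.5 kcal/mol of the gap in the gas phase; a single barrier is another matter: its median move, 2.6 kcal/mol, is at least twice the gap's, 0.3 kcal/mol; none of these numbers says how accurate the continuum model is.

This pair's gap moves by 0.3 kcal/mol, within the allowance of 0.5 kcal/mol; the order of the two holds, with the cyanomethyl member the lower in the gas phase as in the conductor-like model of acetonitrile.

How often such an estimate holds was counted on some computed cases of the class; for further cases it may hold less often.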